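Notes to self, the pair: `CCOC(=O)/[CH:1]=[CH:5]/[O:4][CH2:2][C:8]#[CH:6]>>CCOC(=O)[C@H:1]([CH:6]=[C:8]=[CH2:2])[CH:5]=[O:4]` and `FC(F)(F)/[CH:1]=[CH:5]/[O:4][CH2:2][C:8]#[CH:6]>>FC(F)(F)[C@H:1]([CH:6]=[C:8]=[CH2:2])[CH:5]=[O:4]`.

The pair shown is made of two reactions of a single class: from left to right as drawn, a propargyl Claisen-type [3,3]-sigmatropic rearrangement to an allene each time.

What stays the same in the ethoxycarbonyl member and the trifluoromethyl member is the labelled chain and everything that happens to it. On the left-hand side each has one open chain running C1, C5, O4, C2, C8, C6: a double bond C1-C5, oxygen O4 linking C5 to the methylene carbon C2, and a triple bond C8-C6 with a hydrogen at the C6 end. On the right-hand side C1 is a saturated carbon with one hydrogen and three carbon neighbours. One of those neighbours is C5, now an aldehyde carbon with O4 on it; another is C6, the start of the allene C6, C8, C2, with C2 as its methylene end.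

The new bond is C1-C6, which forms. O4-C2 breaks. C5-O4 rises to a double bond, and so does C2-C8. C1-C5 drops to a single bond. C8-C6 is triple on the left-hand side and double on the right-hand side.

The one changed group is the ethoxycarbonyl group in the ethoxycarbonyl member and the trifluoromethyl group in the trifluoromethyl member. On both sides it sits directly on C1, an atom whose bonds change, attached through its carbonyl carbon in the first case and through the carbon bearing the three fluorines in the second.

Only the kind of energy changes; level and medium stay B3LYP-D3(BJ)/def2-SVP and the gas phase; which member has the lower, that is the more negative, reaction energy is said only for differences above 1.0 kcal/mol; either member's reaction energy is a difference between the reactant and the product, each at its lowest located minimum: right-hand side less left-hand side; structures are not part of the comparison: reactants and products are those of B3LYP-D3(BJ)/def2-SVP, and so are the harmonic frequencies; each free energy is that of ideal gases at 1 atm and 298.15 K.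

For the reaction energy in electronic energy the calculation returns -15.9 kcal/mol for the ethoxycarbonyl member and -20.8 kcal/mol for the trifluoromethyl member: a difference of 4.9 kcal/mol, and the trifluoromethyl member lies lower.

In free energy, -18.2 kcal/mol is computed as the reaction energy of the ethoxycarbonyl member, -22.1 kcal/mol as that of the trifluoromethyl member; the trifluoromethyl member's reaction energy is the lower of the two, by 3.9 kcal/mol.

On paper, the trifluoromethyl member's reaction forwards and the ethoxycarbonyl member's backwards add up to an exchange, whose energy is the trifluoromethyl member's reaction energy less the ethoxycarbonyl member's.

On going from electronic energy to free energy the reaction energy of the ethoxycarbonyl member shifts by -2.3 kcal/mol, the one of the trifluoromethyl member by -1.3 kcal/mol; that takes the difference from -4.9 kcal/mol to -3.9 kcal/mol: a change of 1.0 kcal/mol.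

From 54 reactions of this class 79 pairs were formed and counted: signs aside, the median is 1.2 kcal/mol for a reaction energy's shift and 0.9 kcal/mol for a difference's change, and 1.5 kcal/mol bounds the change in eight pairs out of ten; 69 pairs can be ranked in electronic energy, and in free energy the ranking is unchanged in 67, reversed in none and lost, as too close, in 2; this pair is part of that count.

For a pair of the class that was not counted, take the difference in free energy to be its value in electronic energy: within 1.5 kcal/mol of that value eight times out of ten; the ranking is kept in 67 of 69 ranked pairs; one reaction energy alone shifts by 1.2 kcal/mol in the median, more than the 0.9 kcal/mol of a difference but short of double; what is measured is the change of the kind of energy, not the error of the harmonic treatment.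

In this pair the difference changes by 1.0 kcal/mol, within the rule's 1.5 kcal/mol; the trifluoromethyl member stays the lower member, in electronic energy and in free energy.

How often such an estimate holds was counted on some computed cases of the class; for further cases it may hold less often.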